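`C[CH:2](C)[N+:3](C)(CN)[O-:9]`

Two bonds have to change in this step: C2-N3 breaks and C2-O9 forms. The whole reaction is `C[CH:2](C)[N+:3](C)(CN)[O-:9]>>C[CH:2](C)[O:9][N:3](C)CN`. In the reactant `C[CH:2](C)[N+:3](C)(CN)[O-:9]`, N3 carries a formal positive charge and four substituents: the isopropyl carbon C2, a methyl group, an aminomethyl group and the oxide oxygen O9, which carries the formal negative charge. In the product `C[CH:2](C)[O:9][N:3](C)CN`, C2 is bonded to O9, the nitrogen-oxygen bond is still in place, and both formal charges are gone. The isopropyl group has thus moved from the nitrogen atom to the neighbouring oxygen atom, while the methyl and aminomethyl groups stay on N3. Nothing else in the molecule is redrawn.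

The saddle point of this migration and the minima on both sides of it were optimised at B3LYP-D3(BJ)/def2-SVP; every other level enters as a single point on those structures. Three questions are then open. How high is the barrier at the level of the geometries? What does each of the other levels do to that number? And what do the levels give for the reaction energy? An energy needs its convention: the level is B3LYP-D3(BJ)/def2-SVP in the gas phase and the energies are given in electronic energy, unless something else is named; a barrier is counted from the minimum at the reactant end of the path.

The shifts come first, taken from the geometries' own level. The same method without its dispersion term is the nearest in name: going from B3LYP-D3(BJ)/def2-SVP to B3LYP/def2-SVP//B3LYP-D3(BJ)/def2-SVP, in electronic energy in the gas phase, moves the barrier, counted from the minimum at the reactant end of the path, by 0.9 kcal/mol, which counts as about the same. Next comes a level that differs in name on both sides of the slash: going from B3LYP-D3(BJ)/def2-SVP to M06-2X/def2-TZVP//B3LYP-D3(BJ)/def2-SVP, in electronic energy in the gas phase, raises the barrier, counted from the minimum at the reactant end of the path, by 4.3 kcal/mol. The last level shares that second basis set, and going from B3LYP-D3(BJ)/def2-SVP to ωB97M-V/def2-TZVP//B3LYP-D3(BJ)/def2-SVP, in electronic energy in the gas phase, raises the barrier, counted from the minimum at the reactant end of the path, by 1.4 kcal/mol.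

With the shifts stated, the barriers themselves can be set side by side in the same order of levels: the barrier in electronic energy above the minimum at the reactant end of the path in the gas phase, always with the saddle point and the minima on both sides as optimised at B3LYP-D3(BJ)/def2-SVP, comes to 55.2 kcal/mol at B3LYP-D3(BJ)/def2-SVP, 54.3 kcal/mol at B3LYP/def2-SVP, 59.5 kcal/mol at M06-2X/def2-TZVP and 56.6 kcal/mol at ωB97M-V/def2-TZVP.

The reaction energies belong to the same set of structures and are taken in the same order. For the geometries' own level the calculation finds a reaction energy in electronic energy between the minima at the two ends of the path at B3LYP-D3(BJ)/def2-SVP in the gas phase that comes to -17.3 kcal/mol. Leaving out the dispersion term yields a reaction energy in electronic energy between the minima at the two ends of the path at B3LYP/def2-SVP//B3LYP-D3(BJ)/def2-SVP in the gas phase that comes to -20.0 kcal/mol. The third level in the series has a reaction energy in electronic energy between the minima at the two ends of the path at M06-2X/def2-TZVP//B3LYP-D3(BJ)/def2-SVP in the gas phase that comes to -14.8 kcal/mol. The series closes with a reaction energy in electronic energy between the minima at the two ends of the path at ωB97M-V/def2-TZVP//B3LYP-D3(BJ)/def2-SVP in the gas phase that comes to -15.1 kcal/mol.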